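`C[C@H:3]1[C:2](C2CC2)=[CH:7][CH2:6][S:4]1(=O)=O`

C3-S4 and C6-S4 are the two bonds at issue in `C[C@H:3]1[C:2](C2CC2)=[CH:7][CH2:6][S:4]1(=O)=O>>C/[CH:3]=[C:2](/C1CC1)[CH:7]=[CH2:6].O=[S:4]=O`, and both break in the one step drawn, with nothing new joining the two departing fragments. The reactant is a ring of five atoms, four carbons and one sulfur, with two oxygens on the sulfur and one carbon-carbon double bond in the ring. On one side of S4 stands C3, a stereogenic carbon bearing a methyl group and a hydrogen. On the other side stands C6, a methylene group. C3 is joined to C2, which bears a cyclopropyl group through one of that group's ring carbons. C2 is doubly bonded to C7, which carries one hydrogen and is joined to C6. S4 leaves with its two oxygens as sulfur dioxide, and the ring is gone. The carbon fragment is an open-chain diene: C3-C2 rises to a double bond, C7-C6 rises to a double bond, and C2-C7 drops to a single bond. C6 is now a terminal methylene end.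

A card (a summary in numbers, counted over reactions of one class) of this reaction's class rests on 36 reactions that we have computed ourselves; each is, as drawn, a cheletropic loss of sulfur dioxide from a 3-sulfolene to a diene; without exception they start from a 2-methyl-3-sulfolene with a group at position 3, or a 2-phenyl-3-sulfolene with a group at position 3 or 4; of each the card counts the path that forms the new stereogenic double bond in the (E) form. Energies are electronic energies at ωB97M-V/def2-TZVP//B3LYP-D3(BJ)/def2-SVP in the gas phase; a barrier counts from the minimum at the reactant end of the path. The card's barriers have a median of 36.9 kcal/mol; eight of ten lie between 29.6 kcal/mol and 38.4 kcal/mol. For a member left out, the estimate by the others' median lies 2.7 kcal/mol from its calculated barrier on the mean; it comes within two kcal/mol for 53% of the members. Made without this reaction, the estimate is 36.9 kcal/mol. This reaction's barrier from the calculation itself is 38.4 kcal/mol. This reaction's barrier falls at the upper edge of the span of eight of ten of the card's barriers, within 0.1 kcal/mol of that end. The estimate came out 1.5 kcal/mol too low, a miss smaller than the card's mean error of 2.7 kcal/mol. The card tells the two breaking bonds by their length: in each of its reactions the shorter one and the longer one; at the saddle point, the shorter breaking bond (C3-S4 here): between 2.13 Å and 2.29 Å in eight of ten of the card's reactions, 2.22 Å by the card's estimate, 2.22 Å in the calculation; the longer breaking bond (C6-S4 here): between 2.41 Å and 2.49 Å in eight of ten of the card's reactions, 2.44 Å by the card's estimate, 2.48 Å in the calculation.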